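Look at what sits on the ring on the left of `COCc1ccccc1-[n:7]1[n:5][n:8][c:4](C)[n:6]1>>COCc1ccccc1[N-:7][N+:6]#[C:4]C.[N:5]#[N:8]`: an aryl group on N7 and a methyl group on C4. The step drawn here, read from left to right, is a loss of dinitrogen from a 2-substituted tetrazole to a nitrile imine. What is that aryl group? It is a benzene ring, joined to N7 through one ring carbon, and the carbon beside that one bears a methoxymethyl group: a methylene carbon, then an oxygen, then a methyl group. And the ring that reacts? You count five atoms, four nitrogens and one carbon. Start at N7 and read round: N7 is bonded to N5, N5 to N8, N8 to C4, C4 to N6, and N6 is bonded back to N7. N5, N6 and N8 bear no substituent. Which bonds break? Two of them, C4-N8 and N7-N5. Then N5 and N8 are joined to each other alone. You get two molecules on the right. One is dinitrogen, `[N:5]#[N:8]`, where N5-N8 is drawn as a triple bond. The other is the nitrile imine `COCc1ccccc1[N-:7][N+:6]#[C:4]C`, an open chain with N6 at its centre, between C4 and N7. There, C4-N6 is drawn as a triple bond. What do the formal charges look like? N6 bears a positive one and N7 a negative one. And the partners? On the right, N7 has two, the aryl carbon and N6, and C4 has two, the methyl carbon and N6.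

The zero of every barrier is the reactant at its lowest located minimum; one level serves throughout, B3LYP-D3(BJ)/def2-SVP, and the energies are electronic; the structures are the gas-phase ones throughout, and a solvent model is laid on them in single-point calculations. For this step a barrier of 38.5 kcal/mol in a conductor-like polarizable continuum model of acetonitrile stands beside one of 39.2 kcal/mol in the SMD (solvation model based on density) continuum model of acetonitrile; that makes a shift of +0.7 kcal/mol. Among the steps counted for the class, 274 in all, this change of model moves the barrier by +1.1 kcal/mol in the median; +0.7 kcal/mol to +1.3 kcal/mol covers eight of ten steps; this step belongs to those counted and lies at the lower edge of that span. With a further step of the class in view, add 1.1 kcal/mol to its barrier in the conductor-like model of acetonitrile to estimate the one in the SMD model of acetonitrile; the margin on that is 0.4 kcal/mol, the span's greatest distance from the median; that margin is on the change of model alone. Worked through for this step, 38.5 kcal/mol plus 1.1 kcal/mol equals 39.6 kcal/mol; computed in the SMD model of acetonitrile, the barrier is 39.2 kcal/mol; the two lie 0.4 kcal/mol apart, inside the margin; with nothing added the gap would be 0.7 kcal/mol.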